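`COC(=O)[C:5](=[CH2:4])/[CH:2]=[CH:6]/COC/[CH:1]=[CH:7]/C`

A: The ester group sits on C5, and C4 next to it is a bare methylene end. C6 and C1 each carry a methylene group of the ether tether, and the methyl group sits on C7. The step as drawn: `COC(=O)[C:5](=[CH2:4])/[CH:2]=[CH:6]/COC/[CH:1]=[CH:7]/C>>COC(=O)[C:5]1=[CH:2][C@@H:6]2COC[C@@H:1]2[C@@H:7](C)[CH2:4]1`

B: Which bonds must change?

A: Two bonds form, C4-C7 and C6-C1. C5-C2 rises to a double bond. C4-C5 drops to a single bond, C2-C6 drops to a single bond and C7-C1 drops to a single bond. The drawn product has a five-membered ring holding the oxygen, fused to a six-membered carbon ring.

A: As drawn, from left to right, this step is an intramolecular Diels-Alder reaction.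

B: What would one expect from the structures alone?

A: The forecaster reasoned that the short tether would hold C6 and C1 close from the start. It expected C6-C1 to change before C4-C7. It expected one passage in a single stage.

B: And the height of the climb?

A: The forecaster judged the alkene unactivated, with only a methyl group on it. It reasoned that the diene would have to pay for reaching a planar form. It expected the ester to give only weak acceleration. An alkene with such a diene should need heating. The forecaster reasoned that neutral partners would put the transition state near the middle of the path.

B: Then follow the path. What do we watch?

A: Unless something else is named, an energy here is an electronic energy at B3LYP-D3(BJ)/def2-SVP in the gas phase, and a barrier is counted from the minimum at the reactant end of the path. Charges are IAO charges and bond orders are Wiberg bond orders in the IAO basis. Watch C4 with C7 and C6 with C1. 1% into the stretch of the path in which the bonds change, the electronic energy at B3LYP-D3(BJ)/def2-SVP in the gas phase stands at 9.2 kcal/mol above the minimum at the reactant end of the path; C4-C7 is 2.71 Å long (bond order 0.06), C6-C1 is 2.70 Å long (0.05).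

B: Where does the transition state lie?

A: The transition state lies at 42% of the stretch of the path in which the bonds change. The blind forecast that the transition state would be central does not hold: judged by how far the bond changes have come, the transition state is early.

B: How high is it?

A: The calculation gives a barrier in electronic energy above the minimum at the reactant end of the path at B3LYP-D3(BJ)/def2-SVP in the gas phase that comes to 17.6 kcal/mol. Beside it stands a barrier in electronic energy above the minimum at the reactant end of the path at ωB97M-V/def2-TZVP//B3LYP-D3(BJ)/def2-SVP in the gas phase that comes to 22.5 kcal/mol. For this height, the blind forecast of 24.0 kcal/mol for the barrier in electronic energy above the minimum at the reactant end of the path at B3LYP-D3(BJ)/def2-SVP in the gas phase was 6.4 kcal/mol too high.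

B: And the bonds C4-C7 and C6-C1?

A: C4-C7 reaches half of its change at 50% of the stretch of the path in which the bonds change. C6-C1 reaches half of its change at 57% of that stretch. The blind forecast that C6-C1 would change before C4-C7 along the path has the numbers leaning against it: they put C4-C7 ahead, though not by enough on every measure for a firm call.

B: How many stages does the path have?

A: The forecast that the path would run in one stage holds: the path has a single stage.

B: Where do C4-C7 and C6-C1 stand at the close of the stretch?

A: 100% into the stretch of the path in which the bonds change, the electronic energy at B3LYP-D3(BJ)/def2-SVP in the gas phase stands at 27.1 kcal/mol below the minimum at the reactant end of the path; C4-C7 is 1.58 Å long (bond order 0.96), C6-C1 is 1.70 Å long (0.91). The point at 100% of that stretch is not the path's end: its energy stands 13.8 kcal/mol above the minimum at the product end of the path. Then comes a -40.9 kcal/mol reaction energy in electronic energy between the minima at the two ends of the path at B3LYP-D3(BJ)/def2-SVP in the gas phase.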